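Let's start with what the board shows, the reaction of the methoxymethyl member as drawn: `c1ccc([CH:6]=[N+:1]=[N-:2])cc1.COCC[C:4]#[CH:5]>>COCC[C:4]1=[CH:5][N:2]=[N:1][C@@H:6]1c1ccccc1`. Two molecules come together, the diazo compound `[N-:2]=[N+:1]=[CH:6]c1ccccc1` and the terminal alkyne `[CH:5]#[C:4]CCOC`. On the diazo side, C6 carries a phenyl group and one hydrogen, and the terminal nitrogen N2 is joined to C6 through N1. On the alkyne side, C5 carries a hydrogen and C4 carries the chain with the ether oxygen. We draw two new bonds, C6-C4 and N2-C5, and C6-N1 drops to a single bond while C4-C5 drops from a triple to a double bond, so a five-membered ring closes through C4, C5, N2, N1 and C6.

Now the one change. The ethoxy member replaces the alkyne with `[CH:5]#[C:4]COCC`, and the diazo compound stays as it is. In the methoxymethyl member, two methylene groups stand between C4 and the oxygen, which carries a methyl group. In the ethoxy member, one methylene group stands between C4 and the oxygen, which carries an ethyl group. The change sits in the chain on C4, an atom that gains a bond, and the oxygen sits on no reacting atom in either member.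

The forecaster reasoned that the inductive pull of the oxygen would lower the alkyne's empty orbital and would make C4 a better partner for C6 in the ethoxy member. It argued that the extra methylene in the methoxymethyl member would dilute that pull. It thought that a nearby oxygen could also make a weak contact with the diazo nitrogens, and that this contact would form more easily in the ethoxy member. The forecaster expected both effects to be slight and the ethoxy member to have a barrier slightly below the other.

The setting, unless another is named: electronic energy, ωB97M-V/def2-TZVP//B3LYP-D3(BJ)/def2-SVP, the gas phase, with a barrier measured from the separated molecules. The blind forecast that the ethoxy member would have the lower barrier holds: the barrier in electronic energy above the separated molecules at ωB97M-V/def2-TZVP//B3LYP-D3(BJ)/def2-SVP in the gas phase for the ethoxy member, 14.1 kcal/mol, is lower than that for the methoxymethyl member, 18.4 kcal/mol. Set the two members side by side: the barrier in electronic energy above the separated molecules at ωB97M-V/def2-TZVP//B3LYP-D3(BJ)/def2-SVP in the gas phase of the ethoxy member lies 4.3 kcal/mol below that of the methoxymethyl member. The blind forecast of 1.2 kcal/mol for the gap by which the ethoxy member would lie below the other, both barriers taken in electronic energy above the separated molecules at ωB97M-V/def2-TZVP//B3LYP-D3(BJ)/def2-SVP in the gas phase, came out 3.1 kcal/mol too small.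

Now we turn to the transition states, one bond at a time. The chain stands on C4. The next bond to ask about is C6-C4. C6-C4 at the transition state of the ethoxy member, 2.24 Å, is shorter than that bond at the transition state of the methoxymethyl member, 2.28 Å. What of N2-C5, the bond at the terminal alkyne carbon? N2-C5 at the transition state of the ethoxy member, 2.27 Å, is longer than that bond at the transition state of the methoxymethyl member, 2.23 Å.

How evenly do the two new bonds come along? Bond orders are Wiberg bond orders in the IAO basis, at B3LYP-D3(BJ)/def2-SVP. At the transition state of the methoxymethyl member, C6-C4 and N2-C5 are about equally far along, and at the transition state of the ethoxy member, C6-C4 and N2-C5 are about equally far along. The two members are about the same in the share of its change in bond order that C6-C4 has made and the share of its change in bond order that N2-C5 has made, all at the transition state.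

Where on the path do the two saddle points sit? The transition state is early in both members. And where does the step end, once the ring has closed? The reaction energy in electronic energy between the separate, relaxed molecules of the two sides at ωB97M-V/def2-TZVP//B3LYP-D3(BJ)/def2-SVP in the gas phase for the methoxymethyl member, -54.0 kcal/mol, and that for the ethoxy member, -54.9 kcal/mol, are about the same.

One last comparison comes from the method that supplied the geometries: the barrier in electronic energy above the separated molecules at B3LYP-D3(BJ)/def2-SVP in the gas phase for the ethoxy member, 9.6 kcal/mol, is lower than that for the methoxymethyl member, 14.3 kcal/mol.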